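`[H]/[N:4]=[C:7](\OO)[CH:9](C)[CH2:8][CH3:5]`

A ring of six reacting atoms at the saddle point, H5, N4, C7, C9, C8 and C5, frames the reaction `[H]/[N:4]=[C:7](\OO)[CH:9](C)[CH2:8][CH3:5]>>C/[CH:9]=[C:7](/OO)[NH2:4].[CH2:5]=[CH2:8]`. A class here gathers steps in which the same bonds change; in this step a hydrogen-nitrogen bond forms, a carbon-carbon bond breaks, a carbon-hydrogen bond breaks, two carbon-carbon single bonds become double bonds and a carbon-nitrogen double bond becomes a single bond; its fellow members are steps that start from one molecule, from a public data set, recomputed here. In the steps of one class the same bonds change and the same ones share an atom; the members have at most 9 non-hydrogen atoms. The reactant `[H]/[N:4]=[C:7](\OO)[CH:9](C)[CH2:8][CH3:5]` is a single open-chain molecule built around C7, which carries a double bond to N4, a hydroperoxy group and a single bond to C9. N4 bears one hydrogen. C9 bears one hydrogen and a methyl group, and it is also the attachment point of an ethyl chain, in which C8 is the methylene carbon and C5 the terminal methyl carbon. H5 is one of the three hydrogens on C5. At the hydrogen, C5-H5 breaks and N4-H5 forms. In the carbon chain, C9-C8 breaks. C8-C5 rises to a double bond, and C9-C7 rises to a double bond as well. C7-N4 drops to a single bond. Two molecules result: ethylene, `[CH2:5]=[CH2:8]`, in which C5 and C8 each bear two hydrogens, and `C/[CH:9]=[C:7](\[NH2:4])OO`, in which C9 bears one hydrogen and the methyl group, while C7 bears the hydroperoxy group and N4, now an amino nitrogen with two hydrogens. The two barriers told here count from the minimum at the reactant end of the path; in this class one molecule passes through the saddle point; all at B3LYP-D3(BJ)/def2-SVP in the gas phase, the geometries and harmonic frequencies too. A barrier with zero-point energy is the electronic barrier plus the change in the energy that vibrations retain at absolute zero. The electronic barrier of this step, 56.8 kcal/mol, becomes 52.3 kcal/mol with zero-point energy: the correction amounts to -4.5 kcal/mol. Four in five of 33 counted steps of the class show a correction from -5.4 kcal/mol to -3.7 kcal/mol, median -4.7 kcal/mol; this step's correction lies inside that range. With only the electronic barrier of a further step in hand: take off 4.7 kcal/mol, keep 1.0 kcal/mol as margin; at least four of five counted steps lay inside. On this step the rule predicts 52.1 kcal/mol, the calculation finds 52.3 kcal/mol, 0.2 kcal/mol away, inside the margin. B3LYP-D3(BJ)/def2-SVP puts this step's electronic barrier too low: on the same geometries ωB97M-V/def2-TZVP gives 64.1 kcal/mol.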